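In `C[C:5](C)([CH3:3])[O:7][C:4](=[O:9])N1c2ccccc2NC(=O)[C@@H]1C(C)(C)C>>C[C:5](=[CH2:3])C.[C@@H]1(C(C)(C)C)N(c2c(NC1=O)cccc2)[C:4](=[O:7])[OH:9]`, O9-H3 forms, while C5-O7 and C3-H3 break. This is a loss of isobutene from a tert-butyl carbamate.

The drawn structures show what else changes. C4-O9 turns into a single bond and O7-C4 becomes double, and C5-C3 rises to a double bond. The reactant `c1c2c(ccc1)N([C:4](=[O:9])[O:7][C:5](C)(C)[CH3:3])[C@@H](C(C)(C)C)C(=O)N2` holds a six-membered ring fused to a benzene ring. One nitrogen of that ring carries C4, which also bears O7 and O9. O7 links C4 to C5, the central carbon of a tert-butyl group. C3 is one of the three methyl carbons of that group, and H3 is one of the hydrogens on C3. The ring carbon beside the nitrogen carries a second tert-butyl group, and none of its bonds changes as drawn. In the product `C1(=O)Nc2c(cccc2)N([C@H]1C(C)(C)C)[C:4](=[O:7])[OH:9]`, O9 carries the former H3, and C4 keeps its bond to the ring nitrogen. In the product `C[C:5](=[CH2:3])C`, C5 carries two methyl groups and its double bond to C3.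

Two questions about the geometry are open. How long has C5-O7 become at the saddle point? And is H3 nearer to C3 or to O9 there? The optimised reactant has C5-O7 measuring 1.47 Å at the reactant end and C3-H3 at 1.09 Å at the path's reactant end. The saddle point shows O9-H3 of length 1.40 Å and C5-O7 at 2.17 Å and C3-H3 at 1.25 Å. For the new bond, the reference value is O9-H3 at 0.98 Å at the product end.

How much bonding do these contacts retain, and how much has appeared between the other atom pairs? Here bond orders are Wiberg values, taken from GFN2-xTB. The two breaking bonds have a C5-O7 bond order of 0.21 in the transition state and a C3-H3 bond order of 0.54. The forming bond has an O9-H3 bond order of 0.28. Around C4, the computation shows a C4-O9 bond order of 1.36 and an O7-C4 bond order of 1.42. Between the two carbons of the new alkene unit stands a C5-C3 bond order of 1.35. These values describe one structure, and they say nothing on which bond changes first.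

The energies come next. Here, barriers count from the starting minimum, as gas-phase electronic energy. A neural network potential named OrbMol v2 provided both geometries and energies. The potential mimics ωB97M-V in def2-TZVPD. Every electronic energy carries a correction from a small network taught on related steps at the potential's target DFT level. What is the barrier? The step has a barrier that comes to 41.4 kcal/mol. And where does the step finish? For the reaction as drawn, the computation shows a reaction energy that comes to 10.9 kcal/mol from one end of the path to the other, the products staying together as one complex. A single initial conformer lies behind the barrier. Zero-point energy is left out of the electronic energies, while a hydrogen moves in this step.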